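The bonds that have to be made and broken stand in `[H]/N=[C:5](/N)[N:3](C)/[C:6](N)=[N:1]/[H]>>[H]/N=[C:5](/N)[NH:1]/[C:6](N)=[N:3]/C`: N1-C5 forms and C5-N3 breaks. In this step a carbon-nitrogen bond forms, a carbon-nitrogen bond breaks, a carbon-nitrogen single bond becomes a double bond and a carbon-nitrogen double bond becomes a single bond; the steps of its class, steps that start from one molecule, taken from a public data set and computed anew, all share this pattern of bonds between the same elements. For the class it counts which bonds change and which of them share an atom, nothing else in the molecule; no member has more than 9 non-hydrogen atoms. Reactant and product are neutral isomers. The reactant is an open-chain molecule built around N3, a nitrogen with three single bonds: one to a methyl group, one to C5 and one to C6. C5 carries an amino group and, through a double bond, an unlabelled imino nitrogen with one hydrogen. C6 carries a second amino group and is double-bonded to N1, which bears one hydrogen. In the reactant, N1 and C5 are joined only through C6 and N3 along the chain. The new N1-C5 bond links the nitrogen doubly bound to C6 with the carbon that bears the imino group, and C5-N3 breaks at the methylated nitrogen. In the same step, C6-N3 rises to a double bond and N1-C6 drops to a single bond. At the saddle point, N1, C5, N3 and C6 form a ring of four atoms. What is new in the product lies at the two labelled nitrogens: N1, with its hydrogen, now bridges C5 and C6 through single bonds, and N3, with its methyl group, is an imine nitrogen double-bonded to C6. The two barriers told here count from the minimum at the reactant end of the path; in this class one molecule passes through the saddle point; all at B3LYP-D3(BJ)/def2-SVP, geometries and harmonic frequencies too, as an ideal gas at 298.15 K and 1 atm. To reach a free energy of activation the electronic barrier is corrected for zero-point energy, for thermal enthalpy and, through minus the temperature times its change, for entropy. This step's barrier goes from 48.3 kcal/mol in electronic energy to 45.6 kcal/mol in free energy: by -2.7 kcal/mol. By itself the entropy term is -0.3 kcal/mol: on one molecule's way to the saddle point, translation and nearly all rotation stay as they were. -1.8 kcal/mol is the median correction over 76 of the class's steps, and -3.2 kcal/mol to -0.7 kcal/mol holds four in five of them; the step told here lies inside that range. On a further step of the class take 1.8 kcal/mol off the electronic barrier and keep a margin of 1.4 kcal/mol: that held in at least four of five counted steps. 48.3 kcal/mol less 1.8 kcal/mol leaves 46.5 kcal/mol; computed: 45.6 kcal/mol; the gap, 0.9 kcal/mol, lies inside the margin.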